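Let us start with the bonds in `C[N+:4](C)([O-:7])[CH2:2][C:6]#[C:1]c1ccc(Cl)cc1>>C[N:4](C)[O:7][C:1](c1ccc(Cl)cc1)=[C:6]=[CH2:2]`: C1-O7 forms and C2-N4 breaks. As drawn, from left to right, this step is a [2,3] shift of propargylamine N-oxides to O-allenyl hydroxylamines. Now let us look at what surrounds those two bonds. N4 carries two methyl groups and the positive charge, O7 carries the negative charge, and C2 is the methylene carbon between N4 and the alkyne. C1 is the alkyne carbon that holds the chlorophenyl ring, so O7 lands on the alkyne carbon that is not bonded to C2. The nitrogen-oxygen bond stays in place, and the product as drawn has no formal charges. C6-C2 is single in the reactant and double in the product, while C1-C6 is triple in the reactant and double in the product, and that leaves C6 at the centre of an allene.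

How high is the saddle point between these two structures? And when we quote one number for it, which number do we mean? The level is ωB97M-V/def2-TZVP//B3LYP-D3(BJ)/def2-SVP in the gas phase, the energies are given in electronic energy and a barrier is counted from the reactant at its lowest located minimum, unless something else is named. On that footing the calculation places the saddle point at a barrier of 22.2 kcal/mol in electronic energy above the reactant at its lowest located minimum at ωB97M-V/def2-TZVP//B3LYP-D3(BJ)/def2-SVP in the gas phase.

Now we walk through the kinds of energy, one term at a time. Zero-point energy is the vibrational energy that a molecule keeps even in its lowest state. With that term included, we write a barrier of 20.6 kcal/mol in electronic energy with zero-point energy above the reactant at its lowest located minimum at ωB97M-V/def2-TZVP//B3LYP-D3(BJ)/def2-SVP in the gas phase. Enthalpy is the next stop, with a barrier of 20.4 kcal/mol in enthalpy above the reactant at its lowest located minimum at ωB97M-V/def2-TZVP//B3LYP-D3(BJ)/def2-SVP in the gas phase. Free energy brings us to a barrier of 21.4 kcal/mol in free energy (harmonic, 1 atm) above the reactant at its lowest located minimum at ωB97M-V/def2-TZVP//B3LYP-D3(BJ)/def2-SVP in the gas phase. What happens when the low modes are handled another way? Treating them after Grimme gives a barrier of 20.9 kcal/mol in free energy (low modes after Grimme, 1 atm) above the reactant at its lowest located minimum at ωB97M-V/def2-TZVP//B3LYP-D3(BJ)/def2-SVP in the gas phase.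

Now we turn to the standard state. For the harmonic treatment we write a barrier of 21.4 kcal/mol in free energy (harmonic, 1 M) above the reactant at its lowest located minimum at ωB97M-V/def2-TZVP//B3LYP-D3(BJ)/def2-SVP in the gas phase. For the Grimme treatment we write a barrier of 20.9 kcal/mol in free energy (low modes after Grimme, 1 M) above the reactant at its lowest located minimum at ωB97M-V/def2-TZVP//B3LYP-D3(BJ)/def2-SVP in the gas phase. And for the method that built the geometries, how far does this treatment move the barrier? At B3LYP-D3(BJ)/def2-SVP in the gas phase, free energy (low modes after Grimme, 1 M) in place of electronic energy lowers the barrier, counted from the reactant at its lowest located minimum, by 1.3 kcal/mol.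

What about the starting point of the count? So far we have counted from the reactant at its lowest located minimum. The path on our board begins at a minimum of its own. Counted from there, the climb comes out as a barrier of 19.8 kcal/mol in electronic energy above the minimum at the reactant end of the path at ωB97M-V/def2-TZVP//B3LYP-D3(BJ)/def2-SVP in the gas phase.

Where does the step lead? The calculation finds a -15.8 kcal/mol reaction energy in electronic energy between the minima at the two ends of the path at ωB97M-V/def2-TZVP//B3LYP-D3(BJ)/def2-SVP in the gas phase. We also note a -22.3 kcal/mol reaction energy in electronic energy between the minima at the two ends of the path at B3LYP-D3(BJ)/def2-SVP in the gas phase.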